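Question: for the step `C[c:8]1[n:5][n:3](C(F)(F)F)[c:9](=O)[o:7]1>>C[C:8]#[N+:5][N-:3]C(F)(F)F.O=[C:9]=[O:7]`, which bonds change, and how high is its barrier?

A methyl group sits on C8 and a trifluoromethyl group sits on N3; these are the two carbon substituents on the ring of `C[c:8]1[n:5][n:3](C(F)(F)F)[c:9](=O)[o:7]1`. C9, the neighbour of N3, carries a carbonyl oxygen. O7 stands between C9 and C8, and N5 stands between C8 and N3; neither of these two ring atoms carries a substituent. The ring as drawn has five atoms, in the order C8, N5, N3, C9, O7.

Now set the ring beside the two products. The small product `O=[C:9]=[O:7]` contains C9, O7 and the carbonyl oxygen, so C9 keeps both of its oxygens. The other product, `C[C:8]#[N+:5][N-:3]C(F)(F)F`, contains everything else: the methyl group on C8, then N5, then N3 with its trifluoromethyl group. Two ring bonds must therefore break, C8-O7 and N3-C9. These two bonds share no atom, and each ties the departing three-atom unit to the rest of the ring. C9-O7 stays and rises to a double bond, which leaves C9 with two double bonds to oxygen. C8-N5 rises to the triple bond drawn in the product, where N5 bears a formal positive charge and N3 a formal negative charge. The nitrogen-nitrogen bond stays in place, and both substituents stay on their atoms. The ring is gone from both products, and all atoms of the reactant are found again in them. One neutral molecule gives two neutral molecules, one of them with separated formal charges.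

Each number in a solvent rests on single points at the gas-phase geometries, in electronic energy at B3LYP-D3(BJ)/def2-SVP, and is set against the gas phase; the barrier is counted from the minimum at the reactant end of the path; up to 0.5 kcal/mol counts as about the same.

The calculation gives a barrier of 50.2 kcal/mol in the gas phase.

The conductor-like model lowers the barrier by 3.3 kcal/mol in acetonitrile and lowers it by 1.7 kcal/mol in toluene.

SMD lowers the barrier by 3.4 kcal/mol in acetonitrile and lowers it by 1.8 kcal/mol in toluene.

For each solvent the two continuum models, the conductor-like one and SMD, give barriers within 0.5 kcal/mol of each other.

The charges are IAO charges.

The labelled atoms are the five ring atoms C8, N5, N3, C9 and O7 as drawn; at them C8-O7 and N3-C9 break, C8-N5 rises to a triple bond and C9-O7 rises to a double bond.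

The labelled atoms bear about as much charge, whatever its sign, at the transition state as at the reactant end of the path.

Take 100 steps computed alike whose labelled atoms bear about as much charge, signs aside, at the transition state: acetonitrile in the conductor-like model lowers the barrier in 46 of them, leaves it about the same in 36 and raises it in 18; this step is among the 46 with the lower barrier; in SMD acetonitrile lowers this step's barrier.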